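`CC(=O)[N-:7][N+:9](C)=[CH2:1].COC[C:4]#[CH:5]>>COC[C:4]1=[CH:5][N:7](C(C)=O)[N:9](C)[CH2:1]1`

`CC(=O)[N-:7][N+:9](C)=[CH2:1].C[C:4]#[CH:5]>>CC(=O)[N:7]1[N:9](C)[CH2:1][C:4](C)=[CH:5]1`

Taken from left to right as drawn, each of the two reactions is a 1,3-dipolar cycloaddition of an azomethine imine to an alkyne.

The single change between the two reactions is the group on C4: a methoxymethyl group in the methoxymethyl member, a methyl group in the methyl member. On the left-hand side of each reaction stand two molecules. One is the same azomethine imine in both members: the negatively charged N7 carries an acetyl group and is bonded to the positively charged N9, and N9 carries a methyl group and a double bond to the methylene carbon C1. The other is a terminal alkyne with the triple bond C4-C5, and C5 bears a hydrogen. On the right-hand side stands one neutral molecule with a five-membered ring of C1, C4, C5, N7 and N9. Two bonds form, C1-C4 and N7-C5. C1-N9 drops to a single bond, C4-C5 drops to a double bond, and the formal charges on N7 and N9 are gone. The changed group sits on C4 on both sides, directly on an atom whose bonds change: an alkyne carbon on the left, a ring carbon on the right. In the methoxymethyl member the oxygen of the group stands two bonds from C4.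

Only the kind of energy changes; level and medium stay B3LYP-D3(BJ)/def2-SVP and the gas phase; structures are not part of the comparison: reactants and products are those of B3LYP-D3(BJ)/def2-SVP, and so are the harmonic frequencies; which member has the lower, that is the more negative, reaction energy is said only for differences above 1.0 kcal/mol; right-hand side less left-hand side, taken between the separate, relaxed molecules of the two sides: that is either member's reaction energy; each free energy is that of ideal gases at 1 atm and 298.15 K; both reactions join two molecules into one; the entropy lost with the free motion of two molecules enters only the free energy, with a plus sign.

In electronic energy, -67.3 kcal/mol is computed as the reaction energy of the methoxymethyl member, -63.5 kcal/mol as that of the methyl member: a difference of 3.8 kcal/mol, and the methoxymethyl member lies lower.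

The methoxymethyl member's reaction energy in free energy amounts to -49.3 kcal/mol, the methyl member's to -46.3 kcal/mol; the difference comes to 3.0 kcal/mol, and the lower value belongs to the methoxymethyl member.

Run the methyl member's reaction forwards and the methoxymethyl member's backwards, on paper: the energy of that exchange is the methyl member's reaction energy less the methoxymethyl member's.

The methoxymethyl member's reaction energy shifts by +18.0 kcal/mol between electronic energy and free energy; the methyl member's shifts by +17.2 kcal/mol; the difference was +3.8 kcal/mol and becomes +3.0 kcal/mol: a change of 0.8 kcal/mol.

For 263 counted pairs from 257 reactions of the class, the median sizes are 18.0 kcal/mol for the shift of a reaction energy and 0.5 kcal/mol for the change of a difference; in eight pairs out of ten the change stays at 1.0 kcal/mol or less; for the 197 pairs that can be ranked in electronic energy, the ranking in free energy is the same in 194, reversed in none and too close to call in 3; this pair was itself counted for the class.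

For a pair of the class that was not counted, take the difference in free energy to be its value in electronic energy: within 1.0 kcal/mol of that value eight times out of ten; the lower member stays the lower in 194 of 197 pairs that can be ranked; for a single reaction energy the median shift is 18.0 kcal/mol: at least twice a difference's 0.5 kcal/mol; what is measured is the change of the kind of energy, not the error of the harmonic treatment.

In this pair the difference changes by 0.8 kcal/mol, within the rule's 1.0 kcal/mol; the ranking is the same both times: the methoxymethyl member lies lower in electronic energy and in free energy.

How often such an estimate holds was counted on some computed cases of the class; for further cases it may hold less often.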